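Bonds to be made and broken, read off `C/C(c1ccco1)=[C:3]1/[CH2:1][C:4](=O)[O:8]1>>CC(c1ccco1)=[C:3]=[CH2:1].O=[C:4]=[O:8]`: C1-C4 and O8-C3 break, and no bond forms between atoms that were apart. As drawn, from left to right, this step is a loss of carbon dioxide from a 4-alkylidene beta-lactone to an allene. The left side is one molecule, a beta-lactone, whose four-membered ring holds three carbons and one oxygen. In that ring, C1 is the methylene carbon, with two hydrogens, and it is bonded to C3 and C4. O8 is the ring oxygen, joined by single bonds to C3 and C4. C4 is the lactone's carbonyl carbon and carries a second oxygen through a double bond. C3 carries the alkylidene group outside the ring: a double bond to a carbon that bears a methyl group and a furan ring. The right side has two molecules. One is an allene, with C3 as its central carbon and C1 as its methylene end. In it, C1-C3 rises to a double bond, and C3 now has two double bonds. The other molecule is carbon dioxide, built from C4, O8 and the former carbonyl oxygen. In it, C4-O8 rises to a double bond. The ring atoms are now split into two pairs, one in each product. Everything here is at B3LYP-D3(BJ)/def2-SVP in the gas phase, the geometries and harmonic frequencies too; the class is one in which one molecule becomes two; both reaction energies are taken between the separate, relaxed molecules of the two sides, the reactant side's energy being taken off the product side's. This step's reaction energy is 3.7 kcal/mol in electronic energy and 0.6 kcal/mol with zero-point energy: a correction of -3.1 kcal/mol. The correction is a change in zero-point energy, the energy that every vibration keeps even at absolute zero: two molecules made from one have fewer vibrations together than the one had. Over all 8,144 computed steps in which one molecule becomes two, whatever their class, none larger than 24 non-hydrogen atoms, the median correction is -3.8 kcal/mol, four in five from -5.0 kcal/mol to -2.4 kcal/mol; where no class is known, take 3.8 kcal/mol off the electronic reaction energy and keep a margin of 1.4 kcal/mol. For the 60 steps counted in this class alone the correction has a median of -3.1 kcal/mol and spans -3.3 kcal/mol to -2.9 kcal/mol in four cases of five; the step told here stands inside that range. The reaction energy with zero-point energy of a further step of this class is estimated by its electronic reaction energy less 3.1 kcal/mol, the margin being 0.2 kcal/mol, that range's farthest reach from its median; it is the correction's spread that the margin measures: how accurate the reaction energy is at this level is another matter. On this step the coarser rule gives -0.1 kcal/mol against 0.6 kcal/mol computed: 0.7 kcal/mol apart, inside the coarser rule's margin of 1.4 kcal/mol. With the class's median, 3.7 kcal/mol less 3.1 kcal/mol, the estimate for this step, 0.6 kcal/mol, meets the computed value to the tenth; the nearer estimate is the class's.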